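What could be seen before any calculation? The forecaster had the drawn reactant `C=[C:4]=[CH:6][N:2]=[C:9](C)C` and the drawn product `C=[C:4]1[CH:6]=[N:2][C:9]1(C)C`, the list of bonds that change, and the question asked. It had no energy, no distance and no bond order.

The drawings themselves say this. C4 is the middle carbon of the allene unit and is joined to C6. C6 is joined to N2, and N2 is joined to C9, which carries two methyl groups. C9-C4 forms, so a ring of four atoms closes. A methylene group stays outside the ring on C4.

From these structures the forecaster reasoned that the step is a ring closure of a four-atom chain. It thought that a four-membered ring should be costly to build, so that the barrier should be high. The forecaster argued that some features would ease the closure. It reasoned that the cumulated carbon C4 already offers a suitably turned orbital, so that the chain would need less twisting. It thought that the two methyl groups would press C9 toward C4, and that C9 would pair well with the allene carbon. For the saddle point the forecaster expected the new bond to be clearly stretched beyond its final length. It judged that the transition state would be central.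

What has to be known first? The geometry at the saddle point, and there the one distance that closes the ring. The calculation gives a C9-C4 distance of 2.18 Å at the transition state, and for reference a C9-C4 distance of 1.54 Å at the product end of the path. On this distance: the blind forecast of 2.15 Å for C9-C4 at the transition state is 0.03 Å shorter than the calculated value and counts as a hit.

A distance alone says nothing about how the electrons have moved, and for that a convention is needed: charges are IAO charges and bond orders are Wiberg bond orders in the IAO basis, at B3LYP-D3(BJ)/def2-SVP. By the calculation the saddle point has C9-C4 with a bond order of 0.45 at the transition state. Around the rest of the ring it has C6-C4 with a bond order of 1.40, C6-N2 with a bond order of 1.51 and C9-N2 with a bond order of 1.34. Does the closure happen in separate phases? According to the calculation, the path runs in one stage. How far has the new bond come? By the same bond orders, C9-C4 has covered 44% of the way to its product bond order at the transition state. On the position of the saddle point along the path: the blind forecast that the transition state would be central holds: this is a central transition state.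

Now the energies, and once more a convention comes before the numbers: energies are given in electronic energy at M06-2X/def2-TZVP//B3LYP-D3(BJ)/def2-SVP in the gas phase, unless something else is named, and a barrier is counted from the minimum at the reactant end of the path. Where does the ring end up relative to the open chain? The calculation gives a reaction energy in electronic energy between the minima at the two ends of the path at M06-2X/def2-TZVP//B3LYP-D3(BJ)/def2-SVP in the gas phase that comes to -4.3 kcal/mol. How high is the climb, and does the answer depend on the functional? One calculation gives a barrier in electronic energy above the minimum at the reactant end of the path at B3LYP-D3(BJ)/def2-SVP in the gas phase that comes to 36.5 kcal/mol. Another gives a barrier in electronic energy above the minimum at the reactant end of the path at ωB97M-V/def2-TZVP//B3LYP-D3(BJ)/def2-SVP in the gas phase that comes to 36.8 kcal/mol. The third gives a barrier in electronic energy above the minimum at the reactant end of the path at M06-2X/def2-TZVP//B3LYP-D3(BJ)/def2-SVP in the gas phase that comes to 39.0 kcal/mol. On the barrier: the blind forecast of 33.0 kcal/mol for the barrier in electronic energy above the minimum at the reactant end of the path at M06-2X/def2-TZVP//B3LYP-D3(BJ)/def2-SVP in the gas phase lies 6.0 kcal/mol under the calculated value.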